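I begin at the drawing: `c1ccc(COc2ccc(Oc3ccc(-c4no[c:1]([CH2:7][N:6]([CH3:2])[C:5](=[O:3])[CH3:4])n4)cc3)cc2)cc1`. I walk in from the bare phenyl ring at the far end. A methylene joins it to an ether oxygen. That oxygen sits on a benzene ring, and a second ether oxygen stands opposite it. This leads to another benzene ring. Opposite that oxygen hangs a five-membered ring with two nitrogens and one oxygen. Its carbon C1 holds the methylene C7. C7 leads to N6. N6 carries the methyl C2 and the acetyl carbon C5. C5 bears O3 and the methyl C4. There it is: the moving part is C5-N6. No bond forms or breaks: this is a rotation about the bond from carbon to nitrogen of a tertiary amide. I have one source for every number here. Behind both geometries and energies stands OrbMol v2, which is a neural network potential.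

The forecaster read C5-N6 as an ordinary amide link, with the nitrogen lone pair spread into the carbonyl and lending the bond partial double-bond character. A quarter turn, the forecaster reasoned, would break that overlap, and this loss would set most of the barrier, with N6 pyramidal at the saddle point and its lone pair lying in the carbonyl plane. With two alkyl-type groups on nitrogen and nothing around the isolated molecule to favour the polar starting form, the barrier was judged moderate. The acetyl methyl C4 was thought to crowd the starting form and trim the barrier a little compared with a formamide. The electron-poor ring on C7 was taken to pull density from N6, weakening its donation in the starting form while also making the saddle point less comfortable, and these effects were expected to nearly cancel. The start and the end were judged almost level, perhaps with a weak contact between the ring and O3 at the end, and the remote aryl ether and benzyl groups were given no role. The forecaster then committed to one barrier and to an axis stretched at the transition state toward a single amide-type bond.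

Now I open the calculation. The potential approximates ωB97M-V in def2-TZVPD. I set my scale before reading anything. Barriers start from the starting form, as gas-phase electronic energy. The path crosses a saddle point 15.7 kcal/mol above the start. The path was followed from one starting conformer. On the barrier the forecaster said 17.0 kcal/mol, which is 1.3 kcal/mol too high. End minus start comes to -0.2 kcal/mol, and the two count as level.

I turn to the bonds. At the start C5-N6 is 1.37 Å, at the saddle point 1.45 Å, at the end 1.37 Å. The guess of 1.45 Å for the axis at the transition state met the computed value. C5-O3 goes from 1.22 Å through 1.20 Å in the transition structure to 1.22 Å. C5-C4 comes to 1.50 Å at the saddle point, against 1.51 Å at the start and 1.51 Å at the end. The angle sum at N6 moves from 359° through about 335° in the transition state to 360°.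

Now I follow the angles. The dihedral angle O3-C5-N6-C2 reads 63° in the transition state, against about -5° at the start and about -175° at the end. The torsion angle O3-C5-N6-C7 passes from about -175° at the start to -64° in the transition structure and to about -5° at the end. C2 and C7 trade places: C2 is on the side of O3 at the start, C7 at the end. At the transition state C2 and C7 straddle the carbonyl plane and lean toward O3. I look one bond along. N6-C7 turns as well on the way. The dihedral angle C5-N6-C7-C1 reads 62° at the saddle point, against about 95° at the start and about 110° at the end. Just one of the two ways over the top was followed.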